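In `CS[C:6](=[S:1])[O:2][C@H:8]1CCC[CH2:5]1>>CS[C:6]([SH:1])=[O:2].C1C[CH:8]=[CH:5]C1`, one bond has to be made and two have to be broken. H5-S1 forms. H5-C5 breaks, and C8-O2 breaks. The step drawn here, read from left to right, is a Chugaev elimination.

The reactant, `CS[C:6](=[S:1])[O:2][CH:8]1CCC[CH2:5]1`, consists of two parts joined through O2. One part is a ring of five carbons, in which C8 carries O2 and one hydrogen, while C5, the ring neighbour of C8, carries H5 and one further hydrogen. The other three ring carbons are methylene groups, and none of their bonds changes. The other part is centred on C6, which bears three substituents: the doubly bonded sulfur S1, the singly bonded oxygen O2 and a methylthio group. That methylthio group stays on C6 on both sides of the arrow. In the drawn reactant, a chain runs from S1 through C6, O2 and C8 to C5, the carbon that holds H5. At the saddle point, the reacting atoms S1, C6, O2, C8, C5 and H5 form a ring of six atoms.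

On the ring side, C5 gives up H5 and C8 gives up O2, and C5-C8 rises to a double bond. On the other side, O2-C6 rises to a double bond and C6-S1 drops to a single bond. Two molecules result. One is `[CH:5]1=[CH:8]CCC1`, a cyclopentene whose new double bond joins C5 and C8, each now bearing one hydrogen. The other is `CS[C:6](=[O:2])[SH:1]`, in which C6 bears the doubly bonded O2, and S1 now carries the former H5.

Both barriers count from the reactant at its lowest located minimum, at B3LYP-D3(BJ)/def2-SVP in the gas phase, with geometries and harmonic frequencies of that level; in this class one molecule passes through the saddle point. Added here is the change in zero-point energy, the energy that a molecule's vibrations keep even at absolute zero. 29.6 kcal/mol in electronic energy, 25.0 kcal/mol with zero-point energy: a correction of -4.6 kcal/mol. Over 109 counted reactions of the class: a median of -4.5 kcal/mol, -5.2 kcal/mol to -3.6 kcal/mol for four in five. Among these reactions a correction of -4.5 kcal/mol brought the electronic barrier to the one with zero-point energy, within a margin of 0.9 kcal/mol, in at least four cases in five. 29.6 kcal/mol less 4.5 kcal/mol leaves 25.1 kcal/mol; computed: 25.0 kcal/mol; the gap, 0.1 kcal/mol, lies inside the margin.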